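The reactant `C/[C:9](=[N:1]/[H])[CH2:8]O[C:4](O)=[O:7]` is an imine whose carbon C9 bears a methyl group and the methylene carbon C8. The nitrogen N1 carries the hydrogen H1. On its other side C8 is joined through an oxygen to C4, the carbon of a carbonic acid group, which also holds a hydroxyl group and the doubly bonded oxygen O7.

The products are `O[C:4]1([OH:7])O[CH2:8]1` and `C[C:9]#[N:1]`. In the ring product C8, C4 and the linking oxygen make up a ring of three atoms, and C4 holds two hydroxyl groups, one of them built from O7 and H1. The other product keeps the methyl group, C9 and N1.

Reading one side against the other gives the list of changes. C8-C4 forms and O7-H1 forms. C8-C9 breaks and N1-H1 breaks. In the drawn structures the bond between C9 and N1 goes from double to triple, and the one between C4 and O7 from double to single. At the transition state the reacting atoms form a ring of six atoms.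

Three things are open. How high is the top of the path? Where on the path does it lie? Do the carbon-carbon bond that closes the small ring and the transfer of the hydrogen go together or one after the other?

Two conventions come in ahead of the numbers. For the energies, barriers are counted from the minimum at the reactant end of the path; unless something else is named they are given in electronic energy, in the gas phase, at B3LYP-D3(BJ)/def2-SVP. For the bonds, bond orders are Wiberg bond orders in the IAO basis.

The place to look at on the reactant side is the methylene carbon C8, with its old partner C9 and its new partner C4, and beside it the hydrogen H1 between N1 and O7. In the calculation, at 27% of the stretch of the path in which the bonds change the electronic energy at B3LYP-D3(BJ)/def2-SVP in the gas phase is 49.6 kcal/mol above the minimum at the reactant end of the path, with C8-C4 at 2.05 Å (bond order 0.08), O7-H1 at 1.69 Å (0.08), C8-C9 at 1.92 Å (0.78), N1-H1 at 1.03 Å (0.82).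

Where does the top lie? The transition state lies at 60% of the stretch of the path in which the bonds change. The climb to it comes out as a barrier of 77.9 kcal/mol in electronic energy above the minimum at the reactant end of the path at B3LYP-D3(BJ)/def2-SVP in the gas phase. A single-point energy on the same geometries yields a barrier of 79.8 kcal/mol in electronic energy above the minimum at the reactant end of the path at ωB97M-V/def2-TZVP//B3LYP-D3(BJ)/def2-SVP in the gas phase.

How are the two new bonds timed against each other? On this point along the path C8-C4 and O7-H1 change together. The bond that gives up the hydrogen can be asked about in the same way, and here along the path C8-C4 and N1-H1 change together.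

What remains is the product end, where the same four distances tell how the two fragments stand to each other and where H1 now sits. The computed path shows that at 97% of the stretch of the path in which the bonds change the electronic energy at B3LYP-D3(BJ)/def2-SVP in the gas phase is 54.0 kcal/mol above the minimum at the reactant end of the path, with C8-C4 at 1.50 Å (bond order 0.91), O7-H1 at 0.99 Å (0.72), C8-C9 at 2.54 Å (0.03), N1-H1 at 1.64 Å (0.14).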